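Bonds to track in `CO[C:5](=[O:1])[CH-:4][N+:6]#[C:8]c1ccccc1Cl>>CO[c:5]1[o:1][c:8](-c2ccccc2Cl)[n:6][cH:4]1`: C8-O1 has to form, and no bond is drawn as breaking. The drawing still changes around the new bond. C5-O1 starts as the double bond of the ester group, C8-N6 as a triple bond and C4-C5 as a single bond, and each of them ends up as a ring bond of the product. The product ring has five members.

As drawn, from left to right, this step is a ring closure of a C-acyl nitrile ylide to an oxazole.

Now the groups on the reacting atoms. C4 carries one hydrogen and the formal minus charge, and N6 carries the formal plus charge. C5 holds the methoxy group, and C8 holds the chlorophenyl ring. O1 and C8 are the two ends that have to meet, with C5, C4 and N6 as the chain between them. How long is C8-O1 at the transition state?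

The optimised saddle point has a C8-O1 distance of 2.22 Å at the transition state, set against a C8-O1 distance of 1.39 Å at the product end of the path.

A note for the next questions: the charges are IAO charges and the bond orders are of Wiberg's kind, in the IAO basis, at B3LYP-D3(BJ)/def2-SVP. How far has the new bond come? The saddle point has a bond order of 0.25 for C8-O1 at the transition state, and C8-O1 has covered 21% of the way to its product bond order. What about the bonds that the reactant already has? They stand at a bond order of 1.51 for C5-O1 at the transition state, a bond order of 2.10 for C8-N6 and a bond order of 1.21 for C4-C5.

Does charge shift on the two atoms that are joining? For the oxygen, the calculation has a charge of -0.50 e on O1 at the reactant end of the path and a charge of -0.50 e on O1 at the transition state. For the carbon, it has a charge of 0.09 e on C8 at the reactant end of the path and a charge of 0.23 e on C8 at the transition state.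

Where does this point lie between reactant and product? Here this is an early transition state, and along the path the bonds change in one stage.

How high is the climb, and where does the step end? For the energies, unless the sentence names something else, read every energy as electronic energy at ωB97M-V/def2-TZVP on geometries from B3LYP-D3(BJ)/def2-SVP in the gas phase and every barrier as measured from the reactant at its lowest located minimum. The ring closure comes out with a 6.3 kcal/mol barrier at ωB97M-V/def2-TZVP//B3LYP-D3(BJ)/def2-SVP in the gas phase, in electronic energy, above the reactant at its lowest located minimum. The computed end of the step stands at a reaction energy of -27.0 kcal/mol at ωB97M-V/def2-TZVP//B3LYP-D3(BJ)/def2-SVP in the gas phase, in electronic energy, between the reactant and the product, each at its lowest located minimum.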